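`C/[N:2]=[C:4](\c1ccc(C(F)(F)F)cc1)[O:3][C:7](C)=O`

A methyl group sits on N2, a benzene ring with a trifluoromethyl group in the para position sits on C4, and an acetyl group sits on O3, with C7 as its carbonyl carbon: `C/[N:2]=[C:4](\c1ccc(C(F)(F)F)cc1)[O:3][C:7](C)=O>>C[N:2]([C:4](c1ccc(C(F)(F)F)cc1)=[O:3])[C:7](C)=O`. The step drawn here, read from left to right, is a Mumm rearrangement.

What is the reactant? C4 is the carbon of an imine that also carries an acyloxy group. It is bonded to three atoms: to N2 by a double bond, to O3 by a single bond, and to the benzene ring by a single bond. N2 has two neighbours, its methyl group and C4. O3 bridges C4 and C7, and C7 carries a methyl group and a carbonyl oxygen of its own. The drawing shows no formal charge.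

Which bonds change between the labelled atoms? One bond forms and one breaks: N2-C7 forms, and O3-C7 breaks. The remaining pair changes order: C4-O3 rises to a double bond, and C4-N2 drops to a single bond.

What is new in the product? The new bond N2-C7 gives N2 three carbon neighbours: its methyl group, C4 and C7. O3 is now a carbonyl oxygen on C4, and C7 has no bond to it. The product is an imide, with the carbonyl carbons C4 and C7 on one nitrogen.

What stays as drawn? The benzene ring, its trifluoromethyl group, the methyl group on N2, and the methyl group and carbonyl oxygen on C7 appear unchanged on both sides.

Both barriers are electronic energies in the gas phase, counted from the reactant at its lowest located minimum, on geometries from B3LYP-D3(BJ)/def2-SVP. This step's barrier is 17.3 kcal/mol at B3LYP/def2-SVP and 17.6 kcal/mol at B3LYP-D3(BJ)/def2-SVP: it moves by +0.3 kcal/mol. Eight of ten of the 52 steps of its class computed alike show a move between -1.8 kcal/mol and +0.3 kcal/mol, with a median of -0.9 kcal/mol: this step lies at the upper edge of that span. A next step of this class computed alike: its barrier at B3LYP/def2-SVP plus the class's median, give or take 1.2 kcal/mol, is what to expect at B3LYP-D3(BJ)/def2-SVP: it held in eight of ten or more of these steps. For this step too the sum came within the allowance: 16.4 kcal/mol, 1.2 kcal/mol from its barrier at B3LYP-D3(BJ)/def2-SVP; without the median added the miss is 0.3 kcal/mol; this step is one of the 52 steps counted.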